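How is the barrier of this step corrected, in size and in sign, and what margin belongs on a further reaction of its class?

In `C[C:7](=[O:6])[O:9][CH2:1][CH2:5]c1cccc(Cl)c1` an acetate group sits on the methylene carbon C1, and the neighbouring carbon C5 carries a chlorophenyl ring and two hydrogens, one of them H5. The chlorine stands meta to the chain on that ring. The acetate is joined to C1 through its single-bonded oxygen O9, and O9 is joined to the carbonyl carbon C7, which also bears a methyl group and the carbonyl oxygen O6. The step as drawn is `C[C:7](=[O:6])[O:9][CH2:1][CH2:5]c1cccc(Cl)c1>>C[C:7]([OH:6])=[O:9].Clc1cccc([CH:5]=[CH2:1])c1`. As drawn, from left to right, this step is an ester pyrolysis (syn elimination of an acid from a carboxylic or carbonic ester).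

One molecule stands on the left, and two stand on the right: the acid `C[C:7](=[O:9])[OH:6]` and the alkene `[CH2:1]=[CH:5]c1cccc(Cl)c1`. One bond forms: H5-O6, between a hydrogen of C5 and the carbonyl oxygen. Two bonds break: H5-C5 and C1-O9. The second of these is the link between the chain and the acetate group, and the molecule parts there. Three further bonds change their order. C5-C1 rises to a double bond. O9-C7 rises to a double bond. C7-O6 drops to a single bond. The methyl group on C7, the chlorophenyl ring on C5 and the two hydrogens on C1 stay where they are drawn, and the chlorine stays on its ring. At the saddle point H5, O6, C7, O9, C1 and C5 form a ring of six atoms.

New on the right are the hydroxyl group at O6, with O9 as the carbonyl oxygen on C7, and the double bond C5-C1, with C5 bearing the chlorophenyl ring and one hydrogen.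

In this class one molecule passes through the saddle point; level, geometries and harmonic frequencies: B3LYP-D3(BJ)/def2-SVP; an ideal gas, 298.15 K, 1 atm; barriers count from the reactant at its lowest located minimum. From electronic to Gibbs free energy a barrier adds three changes: zero-point energy, thermal enthalpy, and entropy times minus the temperature. The barrier goes from 45.8 kcal/mol in electronic energy to 40.5 kcal/mol in free energy: by -5.3 kcal/mol. The entropy term alone comes to -0.5 kcal/mol: a single molecule keeps its translation and nearly all its rotation on the way to the saddle point. Four in five of 208 counted reactions of the class show a correction from -5.8 kcal/mol to -3.8 kcal/mol, median -4.8 kcal/mol; here it lies inside that range. A margin of 1.0 kcal/mol around the electronic barrier less 4.8 kcal/mol took in at least four in five of these reactions: keep it for a further reaction. What the median correction gives here, 41.0 kcal/mol, misses the computed 40.5 kcal/mol by 0.5 kcal/mol: inside the margin.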